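The forecaster's first thought on seeing `C1O[C@H]2[C@H:6]3[O:7][C@@H]1[C@@H:4]23` was that the three-membered carbon ring should open. The drawn change says what must happen: C6-C4 breaks, C6-H6 breaks, and C4-H6 forms, which leaves C6 in `C1O[C@H]2[C-:6]=[O+:7][C@@H]1[CH2:4]2` with two neighbours only, one of them O7. The forecaster reasoned that making such a divalent carbon out of a closed-shell molecule would be costly. It reasoned that help from the lone pair on O7 would repay only part of that cost. Opening the small rings was expected to give something back, but the forecaster judged that the step would still run against the energy. From this the forecaster inferred that the transition state would be late. It expected the barrier to carry the cost of the step and the cost of distorting a rigid cage. For the migrating hydrogen the forecaster pictured a bridge between the two carbons, and it expected the new bond to C4 to be the shorter of the two.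

What has to be known before any of this can be weighed? The geometry at the saddle point comes ahead of everything else. H6 sits between its two carbons, and three of the four named atoms, C6, C4 and H6, close a ring there, with O7 outside it. Where does the hydrogen stand with respect to its new partner? The optimised structure has a C4-H6 distance of 1.36 Å at the transition state, against a C4-H6 distance of 1.10 Å at the product end of the path. The blind forecast of 1.35 Å for C4-H6 at the transition state came out 0.01 Å too short, which counts as a hit. And how much has it let go of its old partner? The bond starts from a C6-H6 distance of 1.09 Å at the reactant end of the path, and the saddle point shows a C6-H6 distance of 1.33 Å at the transition state. On this second length, the forecast of 1.42 Å for C6-H6 came out 0.09 Å too long, which counts as a hit. The ring bond itself goes from a C6-C4 distance of 1.51 Å at the reactant end of the path to a C6-C4 distance of 1.85 Å at the transition state.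

Lengths alone do not tell how much of each bond remains. For that a convention is needed: by bond order is meant the Wiberg bond order in the IAO basis, by charge the IAO charge. In the calculation, C4-H6 has made 43% of its change in bond order at the transition state, and C6-H6 has made 46% of its change in bond order. For the ring bond, C6-C4 has made 42% of its change in bond order. One further figure covers them jointly: on average the three forming and breaking bonds stand at 44% of their change in bond order. The neighbouring oxygen is also worth a look, and the analysis finds a bond order of 1.04 for C6-O7. As to where the saddle point lies along the path, the blind forecast that the transition state would be late does not hold: this is a central transition state.

Does the path hide an intermediate stop? According to the computed path, the path runs in one stage.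

What remains is the height of the climb, and a height needs a stated reference. Here energies are given in electronic energy at B3LYP-D3(BJ)/def2-SVP in the gas phase, unless something else is named, and a barrier is counted from the minimum at the reactant end of the path. Between the two end points the calculation gives a reaction energy of 12.1 kcal/mol in electronic energy between the minima at the two ends of the path at B3LYP-D3(BJ)/def2-SVP in the gas phase. The saddle point stands for a 60.0 kcal/mol barrier in electronic energy above the minimum at the reactant end of the path at B3LYP-D3(BJ)/def2-SVP in the gas phase. The blind forecast of 52.0 kcal/mol for the barrier in electronic energy above the minimum at the reactant end of the path at B3LYP-D3(BJ)/def2-SVP in the gas phase came out 8.0 kcal/mol too low.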